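`CC(C)[C:6]#[N+:1][O-:2].COC[CH:3]=[CH2:8]>>COC[C@H:3]1[O:2][N:1]=[C:6](C(C)C)[CH2:8]1`

`FC(F)(F)[C:6]#[N+:1][O-:2].COC[CH:3]=[CH2:8]>>COC[C@@H:3]1[O:2][N:1]=[C:6](C(F)(F)F)[CH2:8]1`

The two reactions shown share their class: either one, taken from left to right as drawn, is a 1,3-dipolar cycloaddition of a nitrile oxide to an alkene.

Same in both: the alkene on the left-hand side, with its C8-C3 double bond, a bare methylene end at C8 and a methoxymethyl group on C3. Its partner on that side is a nitrile oxide, the chain C6, N1, O2, drawn with a triple bond between C6 and N1, a positive formal charge on N1 and a negative one on O2. The right-hand side of each reaction is a single molecule holding a ring of five atoms: O2, N1, C6, C8 and C3. Two bonds are new there, C6-C8 and O2-C3. No bond is gone outright. C8-C3 drops to a single bond, C6-N1 is drawn double, and the formal charges on N1 and O2 are gone. The one group that changes sits on C6: the isopropyl member carries an isopropyl group there, the trifluoromethyl member a trifluoromethyl group. On the left-hand side that group is attached to the end carbon of the nitrile oxide. On the right-hand side it is attached to the same atom, now a ring carbon. Either way it sits directly on an atom whose bonds change.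

The four numbers rest on the structures optimised at B3LYP-D3(BJ)/def2-SVP, on which the harmonic frequencies are computed at the same level; two reaction energies within 1.0 kcal/mol of each other are too close to call; otherwise the more negative one is named as the lower; what is compared throughout is the reaction energy at B3LYP-D3(BJ)/def2-SVP in the gas phase; a reaction energy is, for both members, the difference between the separate, relaxed molecules of the two sides, left-hand side subtracted from right-hand side; each free energy is that of ideal gases at 1 atm and 298.15 K; two molecules end as one in both reactions: translation and rotation are given up for vibration, a loss of entropy that the free energy counts and the electronic energy does not.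

The isopropyl member has a reaction energy of -45.9 kcal/mol in electronic energy, the trifluoromethyl member one of -51.6 kcal/mol; the trifluoromethyl member's reaction energy is the lower of the two, by 5.7 kcal/mol.

For the reaction energy in free energy the calculation returns -28.1 kcal/mol for the isopropyl member and -33.4 kcal/mol for the trifluoromethyl member; the trifluoromethyl member's reaction energy is the lower of the two, by 5.3 kcal/mol.

The trifluoromethyl member's reaction energy less the isopropyl member's equals the energy of an exchange on paper, in which the trifluoromethyl member's reaction runs forwards and the isopropyl member's backwards.

The step from electronic energy to free energy changes the reaction energy of the isopropyl member by +17.8 kcal/mol and that of the trifluoromethyl member by +18.2 kcal/mol: the difference goes from -5.7 kcal/mol to -5.3 kcal/mol, a change of 0.4 kcal/mol.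

The count for this class covers 865 pairs built from 961 reactions: by size, reaction energies shift by 17.2 kcal/mol in the median and differences change by 0.5 kcal/mol; eight in ten differences change by no more than 1.0 kcal/mol; for the 624 pairs that can be ranked in electronic energy, the ranking in free energy is the same in 553, reversed in none and too close to call in 71; this pair is part of that count.

In the case of one more pair from this class, no correction is applied: the difference in electronic energy is taken over in free energy, and eight times out of ten that misses by 1.0 kcal/mol or less; the lower member stays the lower in 553 of 624 pairs that can be ranked; for a single reaction energy the median shift is 17.2 kcal/mol, two times the difference's 0.5 kcal/mol or more; the accuracy of the harmonic treatment is not what these counts test.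

This pair: a change of 0.4 kcal/mol in the difference, within the 1.0 kcal/mol that covers eight pairs in ten; the trifluoromethyl member stays the lower member, in electronic energy and in free energy.

How often such an estimate holds was counted on some computed cases of the class; for further cases it may hold less often.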